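`Br[c:4]1[cH:8][cH:1]o[cH:5]1.C[N:7]=[O:3]`

Let us start with the bonds. C1-N7 forms and C5-O3 forms; those are the two new links between `Br[c:4]1[cH:8][cH:1]o[cH:5]1` and `C[N:7]=[O:3]`. In the drawn structures C1-C8 drops to a single bond, C4-C5 drops to a single bond, and C8-C4 rises to a double bond. N7-O3 drops to a single bond as well. What we end up with is `C[N:7]1[C@@H:1]2O[C@@H:5]([C:4](Br)=[CH:8]2)[O:3]1`, where the nitrogen carrying the methyl group is attached to C1 and the oxygen O3 is attached to C5, the carbon next to the bromine-bearing C4.

At the saddle point the reacting atoms C1, C8, C4, C5, O3 and N7 form a ring of six, and the approach is endo. The saddle point and the minima on both sides are optimised at B3LYP-D3(BJ)/def2-SVP. Every other level we write on the board is a single point on those same structures.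

Now we need an energy, and with it a convention: unless something else is named, an energy here is an electronic energy at B3LYP-D3(BJ)/def2-SVP in the gas phase, and a barrier is counted from the separated molecules.

How high is the barrier at the geometry's own level? What do the other levels make of it on these structures? And what does each say about the reaction energy?

For the geometry's own level, we write down a barrier in electronic energy above the separated molecules at B3LYP-D3(BJ)/def2-SVP in the gas phase that comes to 14.4 kcal/mol. Next on the board is a barrier in electronic energy above the separated molecules at B3LYP-D3(BJ)/def2-TZVP//B3LYP-D3(BJ)/def2-SVP in the gas phase that comes to 17.9 kcal/mol. Below it stands a barrier in electronic energy above the separated molecules at PBE0-D3(BJ)/def2-TZVP//B3LYP-D3(BJ)/def2-SVP in the gas phase that comes to 13.5 kcal/mol. Then we have a barrier in electronic energy above the separated molecules at M06-2X/def2-TZVP//B3LYP-D3(BJ)/def2-SVP in the gas phase that comes to 20.0 kcal/mol. The following line holds a barrier in electronic energy above the separated molecules at ωB97X-D/def2-TZVP//B3LYP-D3(BJ)/def2-SVP in the gas phase that comes to 20.9 kcal/mol. The column closes with a barrier in electronic energy above the separated molecules at ωB97M-V/def2-TZVP//B3LYP-D3(BJ)/def2-SVP in the gas phase that comes to 19.7 kcal/mol.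

We turn to the reaction energies, in the same order of levels. The calculation gives a reaction energy in electronic energy between the separate, relaxed molecules of the two sides at B3LYP-D3(BJ)/def2-SVP in the gas phase that comes to -5.3 kcal/mol. Beside it we note a reaction energy in electronic energy between the separate, relaxed molecules of the two sides at B3LYP-D3(BJ)/def2-TZVP//B3LYP-D3(BJ)/def2-SVP in the gas phase that comes to -1.4 kcal/mol. We then have a reaction energy in electronic energy between the separate, relaxed molecules of the two sides at PBE0-D3(BJ)/def2-TZVP//B3LYP-D3(BJ)/def2-SVP in the gas phase that comes to -9.6 kcal/mol. After that stands a reaction energy in electronic energy between the separate, relaxed molecules of the two sides at M06-2X/def2-TZVP//B3LYP-D3(BJ)/def2-SVP in the gas phase that comes to -8.0 kcal/mol. There is also a reaction energy in electronic energy between the separate, relaxed molecules of the two sides at ωB97X-D/def2-TZVP//B3LYP-D3(BJ)/def2-SVP in the gas phase that comes to -4.8 kcal/mol. The final entry is a reaction energy in electronic energy between the separate, relaxed molecules of the two sides at ωB97M-V/def2-TZVP//B3LYP-D3(BJ)/def2-SVP in the gas phase that comes to -8.5 kcal/mol.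

What remains are the shifts of the barrier, level by level. Set against B3LYP-D3(BJ)/def2-SVP, B3LYP-D3(BJ)/def2-TZVP//B3LYP-D3(BJ)/def2-SVP raises the barrier, counted from the separated molecules, by 3.6 kcal/mol, both in electronic energy in the gas phase. Set against B3LYP-D3(BJ)/def2-SVP, PBE0-D3(BJ)/def2-TZVP//B3LYP-D3(BJ)/def2-SVP moves the barrier, counted from the separated molecules, by 0.8 kcal/mol, which counts as about the same, both in electronic energy in the gas phase. Set against B3LYP-D3(BJ)/def2-SVP, M06-2X/def2-TZVP//B3LYP-D3(BJ)/def2-SVP raises the barrier, counted from the separated molecules, by 5.6 kcal/mol, both in electronic energy in the gas phase. Set against B3LYP-D3(BJ)/def2-SVP, ωB97X-D/def2-TZVP//B3LYP-D3(BJ)/def2-SVP raises the barrier, counted from the separated molecules, by 6.6 kcal/mol, both in electronic energy in the gas phase. Set against B3LYP-D3(BJ)/def2-SVP, ωB97M-V/def2-TZVP//B3LYP-D3(BJ)/def2-SVP raises the barrier, counted from the separated molecules, by 5.3 kcal/mol, both in electronic energy in the gas phase.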